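`Cl[C:6]([CH:4]=[CH2:2])=[CH2:1].c1ccc([C:3](c2ccccc2)=[S:9])cc1`

The question is which bonds this step makes and which it takes apart, between which labelled atoms, and what sits at those atoms. A chlorine atom sits on C6 of the diene `Cl[C:6]([CH:4]=[CH2:2])=[CH2:1]`, next to the methylene end C1, while the other methylene end, C2, has as its neighbour C4, which carries one hydrogen. Two phenyl groups sit on C3 of the thiocarbonyl compound `c1ccc([C:3](c2ccccc2)=[S:9])cc1`, and C3 is double-bonded to S9, which carries no other group. The product side holds one molecule, `Cl[C:6]1=[CH:4][CH2:2][S:9][C:3](c2ccccc2)(c2ccccc2)[CH2:1]1`. The step drawn here, read from left to right, is a hetero-Diels-Alder reaction of a diene with a thiocarbonyl compound. In the diene, C1 is double-bonded to C6 and C4 to C2, with a single bond between C6 and C4. Two bonds form: C1-C3 is a new bond from one end of the diene to the thiocarbonyl carbon, and C2-S9 is a new bond from the other end to the sulfur. C1-C6 drops to a single bond. C4-C2 drops to a single bond. C3-S9 drops to a single bond. C6-C4 rises to a double bond. The product is a six-membered ring of five carbons and one sulfur. In this ring, C1 is a methylene group between C3 and C6, and C2 is a methylene group between C4 and S9. C3 bears the two phenyl groups beside its ring bonds. The one double bond of the ring has the chlorine atom at C6 and a hydrogen at C4. The two levels differ in how the energy is computed, not in the structures: the geometries are those of B3LYP-D3(BJ)/def2-SVP; reaction energies are differences between the separate, relaxed molecules of the two sides; the energies are electronic, in the gas phase. For this step the calculation gives a reaction energy of -33.4 kcal/mol at B3LYP-D3(BJ)/def2-SVP and of -27.7 kcal/mol at B3LYP-D3(BJ)/def2-TZVP: a shift of +5.7 kcal/mol. Among the 160 steps counted for this class, the shift has a median of +5.4 kcal/mol, eight of ten from +4.4 kcal/mol to +6.3 kcal/mol; among those counted, this step lies inside that span. With a further step of this class in hand, the reaction energy at B3LYP-D3(BJ)/def2-TZVP is estimated as the one at B3LYP-D3(BJ)/def2-SVP plus 5.4 kcal/mol, with a margin of 1.0 kcal/mol (how far that span reaches from its median); that margin is on the change of level alone. For this step the rule yields -33.4 kcal/mol plus 5.4 kcal/mol, that is -28.0 kcal/mol, against -27.7 kcal/mol at B3LYP-D3(BJ)/def2-TZVP, a gap of 0.3 kcal/mol, inside the margin; taken over unchanged, the value at B3LYP-D3(BJ)/def2-SVP would lie 5.7 kcal/mol from the one at B3LYP-D3(BJ)/def2-TZVP. B3LYP-D3(BJ)/def2-TZVP puts this step's reaction energy too high: on the same geometries ωB97M-V/def2-TZVP gives -37.7 kcal/mol.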